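`c1(nc2N(C(N[CH2:5][c:3]2[c:9]([n:8]1)-[c:7]1[c:4]([Cl:1])ccc[cH:2]1)=O)c1c(cccc1Cl)Cl)N1CCc2n[nH]cc2C1`

The core is a pyrimidine ring fused along one edge to a cyclic urea, and further ring groups hang from that core. A dichlorophenyl ring sits on the urea nitrogen beside the fusion, with a chlorine on each carbon flanking its point of attachment. The pyrimidine carbon between the ring nitrogens carries the nitrogen of a piperidine-type ring, and that ring is fused to a pyrazole. Finally, C9 of the pyrimidine holds a chlorophenyl ring through the single bond C9-C7. Here is the whole molecule: `c1(nc2N(C(N[CH2:5][c:3]2[c:9]([n:8]1)-[c:7]1[c:4]([Cl:1])ccc[cH:2]1)=O)c1c(cccc1Cl)Cl)N1CCc2n[nH]cc2C1`.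

You asked what it takes to spin that last ring, and the answer starts at that bond. No bond forms or breaks: this is a biaryl-type turn through the plane. The bond C9-C7 serves as the axis, and the rest of the skeleton stays behind as a frame. Behind the energies and geometries stands OrbMol v2 (a neural network potential). Of the four atoms beside the axis, C4 bears a chlorine, C2 bears a hydrogen, C3 belongs to a fused ring and N8 is bare. Keep two further labels in view: H5 sits on the methylene carbon attached to C3, and H2 sits on C2.

The drawing leaves several things open. Which atoms must slide past each other when the rings line up? How far from a common plane do the rings sit at each end, and how far at the top? Which contacts tighten, and does the axis bond give way? What does the turn cost, and does either end lie lower?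

In the flat form C3 lines up with C2, and N8 with C4. At the top the angle between the two ring planes comes to 4°; it is about 70° at the outset and about 80° at the finish. The dihedral angle C3-C9-C7-C4 is -175° at the top. Where C3 passes C2, H5···H2 closes to 1.81 Å at the top. Where N8 passes C4, the nearest approach is N8···Cl1 at 2.83 Å. The potential was fitted to ωB97M-V/def2-TZVPD. At the top C9-C7 comes to 1.51 Å; it is 1.49 Å at the outset and 1.49 Å at the finish. The angle N8-C9-C7 passes from 116° through 114° at the top to 117°.

Gas-phase electronic energy is meant, measured from the first minimum. Reaching the top takes a 14.3 kcal/mol barrier. The path began from one starting conformer. The end minus the start is 0.6 kcal/mol, too little to call one the lower. A second flat form, C3 beside C4, was left out.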